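`COC[C:8]1=[C:2](Cl)[C:10](=[O:4])[C:6](=[O:9])[O:5]1`

Start with the ring as drawn, and see what sits on the reacting atoms. It has five members. C6 carries O9 as a carbonyl group and is bonded to the ring oxygen O5 on one side and to C10 on the other. C10 carries O4 as a second carbonyl group, and next to it stands C2 with its chlorine. C8 holds the methoxymethyl group, is bonded to O5 and is joined to C2 by a double bond. Here is the reaction: `COC[C:8]1=[C:2](Cl)[C:10](=[O:4])[C:6](=[O:9])[O:5]1>>COC[C:8]([C:2](Cl)=[C:10]=[O:4])=[O:5].[C-:6]#[O+:9]`. The step drawn here, read from left to right, is a loss of carbon monoxide from a furan-2,3-dione to an alpha-oxoketene. You can read two things off the drawing. Two bonds break, O5-C6 and C6-C10, and C6 leaves with O9 as carbon monoxide. O5-C8 rises to a double bond, C10-C2 rises to a double bond, C6-O9 rises to a triple bond, and C2-C8 drops to a single bond.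

What would you expect from the structures alone? Here is how a blind forecaster argued. From the structures one would expect C6-C10 to stretch first. The forecaster reasoned that this bond joins two carbonyl carbons and is the weakest link in the ring. It reasoned that O5-C6 is stabilised in an ester linkage and should give way only as carbon monoxide departs. The forecaster pictured two stages through one transition state: cleavage of C6-C10 and then the breaking of O5-C6. The forecaster assumed that losing carbon monoxide from a closed ring costs electronic energy. So the transition state should lie late. The forecaster also judged how high the barrier should be.

Now let us walk the path, and you need two conventions for that. What follows is electronic energy at B3LYP-D3(BJ)/def2-SVP in the gas phase wherever nothing else is named, with each barrier counted from the minimum at the reactant end of the path. By bond order is meant the Wiberg bond order in the IAO basis.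

Put your finger on O5-C6 and C6-C10. 50% into the stretch of the path in which the bonds change, the electronic energy at B3LYP-D3(BJ)/def2-SVP in the gas phase stands at 28.6 kcal/mol above the minimum at the reactant end of the path; O5-C6 is 2.11 Å long (bond order 0.22), C6-C10 is 2.08 Å long (0.35). Where does the transition state lie? The transition state comes at 53% of the stretch of the path in which the bonds change. And how high is it? The calculation gives a 28.7 kcal/mol barrier in electronic energy above the minimum at the reactant end of the path at B3LYP-D3(BJ)/def2-SVP in the gas phase. Beside it stands a 29.0 kcal/mol barrier in electronic energy above the minimum at the reactant end of the path at ωB97M-V/def2-TZVP//B3LYP-D3(BJ)/def2-SVP in the gas phase. The blind forecast of 33.0 kcal/mol for the barrier in electronic energy above the minimum at the reactant end of the path at B3LYP-D3(BJ)/def2-SVP in the gas phase lies 4.3 kcal/mol over the calculated value. On the position of the saddle point, the blind forecast that the transition state would be late holds: judged by how far the bond changes have come, the transition state is late.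

Do O5-C6 and C6-C10 change together or one after the other? The forecast that C6-C10 would change before O5-C6 along the path does not hold: along the path C6-C10 lags behind O5-C6. For the timing along the path, O5-C6 is half changed at 24% of the stretch of the path in which the bonds change, and C6-C10 is half changed at 44% of that stretch. And the shape of the path as a whole? The blind forecast that the path would run in two stages does not hold: the path runs in one stage.

Look at O5-C6 and C6-C10 once more. 74% into the stretch of the path in which the bonds change, the electronic energy at B3LYP-D3(BJ)/def2-SVP in the gas phase stands at 27.4 kcal/mol above the minimum at the reactant end of the path; O5-C6 is 2.33 Å long (bond order 0.11), C6-C10 is 2.41 Å long (0.14). At 74% of that stretch the path is not yet at its end: the energy there lies 6.8 kcal/mol above the minimum at the product end of the path. The step carries a reaction energy in electronic energy between the minima at the two ends of the path at B3LYP-D3(BJ)/def2-SVP in the gas phase that comes to 20.6 kcal/mol.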